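`[H]/[O+]=[C-:2]\[CH:1]=[CH:9]/[NH2:5]`

Question: how does H1 move from C1 to C9 in `[H]/[O+]=[C-:2]\[CH:1]=[CH:9]/[NH2:5]`, what does the transition state look like, and how high is the barrier on the way to `O[C:2]#[C:1][CH2:9][NH2:5]`?

Begin with the groups as drawn. C2 carries a formal negative charge and is doubly bonded to a protonated, formally positive oxygen. C1 sits next to it, bears H1 and is doubly bonded to C9. C9 carries one hydrogen of its own and the amino nitrogen N5. In the product the oxygen is a plain hydroxy group on C2, and C9 is a saturated carbon holding two hydrogens and the amino group. The bookkeeping is short. C9-H1 forms. C1-H1 breaks. C2-C1 is drawn as a triple bond in the product and C9-C1 drops to a single bond. H1, C1 and C9 make a three-membered ring at the transition state, and C2-C1 lies outside it.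

The forecaster pictured C2 as a hydroxy-substituted carbene centre whose empty orbital conjugates with the neighbouring double bond and the amino group. It reasoned that this would put positive character on C9, so that H1 should migrate with its electron pair. The forecaster thought the starting structure well stabilised by both heteroatom groups, and it reasoned that a shift across the double bond would demand reorganisation of the pi system. The barrier was expected to stay under the cost of plain bond cleavage. For the geometry the forecaster pictured a bridged arrangement, with the breaking bond expected to be stretched and the forming bond expected to be somewhat longer. It guessed that the breaking bond would be further along than the forming one.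

Where does H1 sit at the saddle point? In the optimised structure C9-H1 at the transition state, 1.45 Å, is longer than C1-H1, 1.33 Å. For the forming bond, the blind forecast of 1.42 Å for C9-H1 at the transition state is 0.03 Å shorter than the calculated value and counts as a hit. The forecast of 1.30 Å for C1-H1 is 0.03 Å shorter than the calculated value and counts as a hit. To follow the bonds a convention is needed: charges are IAO charges and bond orders are Wiberg bond orders in the IAO basis, at B3LYP-D3(BJ)/def2-SVP. By that measure C9-H1 has covered 44% of the way to its product bond order at the transition state, and C1-H1 has covered 55% of the way to its product bond order. On the question of the two bonds' progress, the blind forecast that C1-H1 would be further along than C9-H1 at the transition state has the numbers leaning in its favour: they put C1-H1 ahead, though not by enough on every measure for a firm call. As to its place on the path, this is a central transition state.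

How high is the climb? The convention for energies: unless something else is named, an energy here is an electronic energy at ωB97M-V/def2-TZVP on geometries from B3LYP-D3(BJ)/def2-SVP in the gas phase, and a barrier is counted from the minimum at the reactant end of the path. The calculation finds a 56.9 kcal/mol barrier in electronic energy above the minimum at the reactant end of the path at ωB97M-V/def2-TZVP//B3LYP-D3(BJ)/def2-SVP in the gas phase. The step ends with a reaction energy of -0.2 kcal/mol in electronic energy between the minima at the two ends of the path at ωB97M-V/def2-TZVP//B3LYP-D3(BJ)/def2-SVP in the gas phase. Regarding the height, the blind forecast of 31.0 kcal/mol for the barrier in electronic energy above the minimum at the reactant end of the path at ωB97M-V/def2-TZVP//B3LYP-D3(BJ)/def2-SVP in the gas phase lies 25.9 kcal/mol under the calculated value.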